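Two bonds have to be made in `C[N:9]=[N+:6]=[N-:7].CC(=O)OC[C:4]#[C:3]C>>CC(=O)OC[c:4]1[n:7][n:6][n:9](C)[c:3]1C`: N9-C3 and N7-C4. As drawn, from left to right, this step is a 1,3-dipolar cycloaddition of an azide to an alkyne. On one side stands `C[N:9]=[N+:6]=[N-:7]`, a chain of three nitrogens. N9 carries the methyl group and is drawn doubly bonded to N6, which bears the formal positive charge; N7, at the free end of the chain, bears the formal negative charge. On the other side stands `CC(=O)OC[C:4]#[C:3]C`. Its triple bond joins C3 and C4: C3 carries a methyl group, and C4 carries a methylene group whose oxygen belongs to an ester group. The new links join the two ends of the nitrogen chain to the two carbons of the triple bond: N9 goes to C3, the carbon with the methyl group, and N7 goes to C4, the carbon with the methylene group. The drawn product `CC(=O)OC[c:4]1[n:7][n:6][n:9](C)[c:3]1C` holds a five-membered ring of three nitrogens and two carbons. N9-N6, N6-N7 and C3-C4 stay in place as links of that ring, and no bond is drawn as broken. The methyl group stays on N9, the other methyl group on C3 and the ester side chain on C4.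

Following the path takes two conventions. Unless something else is named, an energy here is an electronic energy at B3LYP-D3(BJ)/def2-SVP in the gas phase and a barrier is counted from the complex of the two partners. By bond order is meant the Wiberg bond order in the IAO basis, by charge the IAO charge.

Along the path, the atoms to watch are N9 and C3, and N7 and C4. In the calculation, at 3% of the stretch of the path in which the bonds change, the electronic energy at B3LYP-D3(BJ)/def2-SVP in the gas phase is 17.4 kcal/mol above the complex of the two partners, with N9-C3 at 2.47 Å (bond order 0.08), N7-C4 at 2.49 Å (0.07). Where does the transition state lie? The transition state is reached at 30% of the stretch of the path in which the bonds change. How high does the path climb to that point? The calculation gives a barrier that comes to 22.8 kcal/mol in electronic energy above the complex of the two partners at B3LYP-D3(BJ)/def2-SVP in the gas phase. Beside it stands a barrier that comes to 25.5 kcal/mol in electronic energy above the complex of the two partners at ωB97M-V/def2-TZVP//B3LYP-D3(BJ)/def2-SVP in the gas phase. How far have the two forming bonds come in bond order at the transition state? At the transition state the two forming bonds stand, on average, at 21% of their change in bond order; under 40% counts as early and over 60% as late, so it is early; the per cent of the stretch measures something else, the place on the way. Along the path the bonds change in one stage.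

Beyond the saddle point, N9 and C3 are again the atoms to look at, with N7 and C4. In the computed path, at 98% of the stretch of the path in which the bonds change, the electronic energy at B3LYP-D3(BJ)/def2-SVP in the gas phase is 45.4 kcal/mol below the complex of the two partners, with N9-C3 at 1.46 Å (bond order 1.16), N7-C4 at 1.40 Å (1.26). The point at 98% of that stretch is not the path's end: its energy stands 20.8 kcal/mol above the minimum at the product end of the path. The calculation gives a reaction energy that comes to -66.2 kcal/mol in electronic energy between the minima at the two ends of the path at B3LYP-D3(BJ)/def2-SVP in the gas phase.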